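Question: for the hydrogen shift `C[C@H]1NC/[C:9]1=[N:2]\[OH:8]>>C[C@H]1NC[C+:9]1[NH:2][O-:8]`, how high is the barrier, and what do the other levels of theory give for it on the same optimised structures?

Answer. Two bonds to hydrogen carry the change. N2-H8 forms, and O8-H8 breaks. The reactant `C[C@H]1NC/[C:9]1=[N:2]\[OH:8]` holds H8 on O8, and O8 is bonded to N2, which in turn is doubly bonded to the ring carbon C9. The hydrogen therefore passes between two atoms that are direct neighbours. In the product `C[C@H]1NC[C+:9]1[NH:2][O-:8]` the hydrogen stands on N2, O8 is drawn with a negative formal charge and C9 with a positive one. C9-N2 drops to a single bond as drawn. The four-membered ring with its methyl group and its ring nitrogen is drawn the same on both sides of the arrow.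

What remains open after reading the structures is a matter of energy. How high does the saddle point lie above the reactant minimum? Where does the product minimum lie relative to the reactant? How does each answer depend on the level chosen?

One convention comes before any number: the level is B3LYP-D3(BJ)/def2-SVP in the gas phase and the energies are given in electronic energy, unless something else is named; a barrier is counted from the minimum at the reactant end of the path. At the geometry's own level the calculation finds a barrier in electronic energy above the minimum at the reactant end of the path at B3LYP-D3(BJ)/def2-SVP in the gas phase that comes to 56.7 kcal/mol. For the product end of the path, the same level yields a reaction energy in electronic energy between the minima at the two ends of the path at B3LYP-D3(BJ)/def2-SVP in the gas phase that comes to 11.8 kcal/mol.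

Next comes the single point that leaves out the dispersion term, with a barrier in electronic energy above the minimum at the reactant end of the path at B3LYP/def2-SVP//B3LYP-D3(BJ)/def2-SVP in the gas phase that comes to 56.5 kcal/mol. As for the shift, in electronic energy in the gas phase, the change from B3LYP-D3(BJ)/def2-SVP to B3LYP/def2-SVP//B3LYP-D3(BJ)/def2-SVP moves the barrier, counted from the minimum at the reactant end of the path, by 0.1 kcal/mol, which counts as about the same. The reaction energy here is a reaction energy in electronic energy between the minima at the two ends of the path at B3LYP/def2-SVP//B3LYP-D3(BJ)/def2-SVP in the gas phase that comes to 12.0 kcal/mol.

The remaining single point has a barrier in electronic energy above the minimum at the reactant end of the path at ωB97M-V/def2-TZVP//B3LYP-D3(BJ)/def2-SVP in the gas phase that comes to 58.4 kcal/mol. Its companion value is a reaction energy in electronic energy between the minima at the two ends of the path at ωB97M-V/def2-TZVP//B3LYP-D3(BJ)/def2-SVP in the gas phase that comes to 15.7 kcal/mol. Set against the geometry's own level, in electronic energy in the gas phase, the change from B3LYP-D3(BJ)/def2-SVP to ωB97M-V/def2-TZVP//B3LYP-D3(BJ)/def2-SVP raises the barrier, counted from the minimum at the reactant end of the path, by 1.7 kcal/mol.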